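What sits around the reacting atoms? In the reactant `C=[CH:6][CH:9](N)[C:7](N)=[O:2]` the carbon C9 carries four different things: a hydrogen, an amino group, the vinyl group that begins at C6, and the amide carbon C7. C7 bears the carbonyl oxygen O2 and an amino group of its own. The same molecule, labelled for the other channel, is `N[CH:9]([C:7](=O)[NH2:4])[CH:6]=[CH2:5]`: there the amide nitrogen is N4, one of its hydrogens is H4, and the terminal carbon of the vinyl group is C5.

Which bonds does channel 2 change? The reaction is `C=[CH:6][CH:9](N)[C:7](N)=[O:2]>>C=[CH:6][O:2]/[C:7](N)=[CH:9]/N`. C9-C6 breaks and C6-O2 forms, so the vinyl group is found on oxygen in the product. C9-C7 rises to a double bond and C7-O2 drops to a single bond. The reacting atoms C6, C9, C7 and O2 make a ring of four at the saddle point, and the product is one molecule.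

Which bonds does channel 1 change? The reaction is `N[CH:9]([C:7](=O)[NH2:4])[CH:6]=[CH2:5]>>N/[CH:9]=[CH:6]\[CH3:5].O=[C:7]=[NH:4]`. N4-H4 breaks and C5-H4 forms, while C9-C7 breaks and the molecule falls into two products. C9-C6 rises to a double bond, C6-C5 drops to a single bond, and C7-N4 rises to a double bond. Here H4, N4, C7, C9, C6 and C5 make a ring of six.

What would one expect from the structures alone? The forecaster reasoned that the six-membered ring of channel 1 would let six electrons move around a closed loop, a pattern that it thought favourable. It expected the small cumulated fragment that leaves to be stable and the amino group on C9 to help the new double bond by donation. The forecaster thought that the strength of the nitrogen-hydrogen bond would keep this barrier considerable all the same. For channel 2 the forecaster pictured a migrating carbon that would have to bridge C9 and O2 with poor overlap in a four-electron pattern. It reasoned that neither the amino groups nor the carbonyl group could rescue such a shift. The forecaster expected that channel 1 would have the clearly lower barrier.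

How far have the bonds come at each saddle point? A word on the measure: by bond order is meant the Wiberg bond order in the IAO basis, by charge the IAO charge, at B3LYP-D3(BJ)/def2-SVP on the data set's geometries. In the four-membered ring, C6-O2 stands at 59% of its change in bond order at the transition state of channel 2, and C9-C6 stands at 60% of its change in bond order. The charges there are 0.06 e on C6, -0.20 e on C9 and -0.40 e on O2. In the six-membered ring, C5-H4 stands at 46% of its change in bond order at the transition state of channel 1, N4-H4 stands at 52% of its change in bond order, and C9-C7 stands at 58% of its change in bond order. The hydrogen in transfer and its two neighbours carry 0.22 e on H4, -0.48 e on N4 and -0.45 e on C5. On the position of both saddle points: the transition state is central in both channels.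

How are the energies counted? Throughout, the level is B3LYP-D3/TZVP in the gas phase and the energies are given in electronic energy, unless something else is named; a barrier is counted from the reactant as the data set optimised it on its own. The energies are the RGD1 data set's own, at B3LYP-D3/TZVP; the set assigned each saddle point to its reaction with a trained classifier and reports no path followed from any of them at a DFT level; bond orders and charges are ours, at B3LYP-D3(BJ)/def2-SVP on the data set's geometries.

What does each product side cost? The calculation gives that the reaction energy in electronic energy at B3LYP-D3/TZVP in the gas phase (between the molecules of the two sides, each as the data set optimised it on its own) on channel 2, 32.9 kcal/mol, is higher than that on channel 1, 9.9 kcal/mol.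

How high are the two barriers? On which of them stands below the other: the blind forecast that channel 1 would have the lower barrier holds: the barrier in electronic energy at B3LYP-D3/TZVP in the gas phase (above the reactant as the data set optimised it on its own) on channel 1, 51.9 kcal/mol, is lower than that on channel 2, 86.6 kcal/mol. By the calculation, the barrier in electronic energy at B3LYP-D3/TZVP in the gas phase (above the reactant as the data set optimised it on its own) of channel 2 lies 34.7 kcal/mol above that of channel 1. Accordingly, channel 1 is favoured over channel 2, of the channels that the data set holds from this reactant. On the size of the gap: the blind forecast of 20.0 kcal/mol for the gap by which channel 1 would lie below the other, both barriers taken in electronic energy at B3LYP-D3/TZVP in the gas phase (above the reactant as the data set optimised it on its own), came out 14.7 kcal/mol too small.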